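Here is the step as it stands on the board: `O=C1c2c(C(=O)C=C1[C@H]([OH:2])C)c(ccc2OC)OC.[C:5](=O)([n+:7]1ccn(c1)C)C.[O-:8]C(=O)C(C)C>>C1(=O)C=C([C@@H](C)[O:2][C:5](C)=O)C(=O)c2c(OC)ccc(c21)OC.O=C([OH:8])C(C)C.c1n(cc[n:7]1)C`. Read the left side with me. The substrate has a hydroxyl group, O2 bearing H2, on a carbon that also carries a methyl group. The acetyl methylimidazolium has its acetyl carbon C5 bonded to the ring nitrogen N7, and the formal positive charge is drawn on N7. The isobutyrate has its formal negative charge on O8. Now the right side. O2 is bonded to C5, the former H2 sits on O8, and N7 belongs to a neutral ring. So you can read the changes straight off the drawing: O2-C5 forms and H2-O8 forms, while C5-N7 breaks and O2-H2 breaks. The step is an acyl transfer from an acyl imidazolium ion to an alcohol, with a carboxylate taking the proton.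

What would you forecast from this alone? The forecaster saw the drawings, the bonds that change, the method and the questions, but no number. The forecaster reasoned that the reactants would lie together as a tightly bound ion pair in the gas phase. The forecaster expected part of that attraction to need reorganising on the climb to the barrier. The forecaster judged the acetyl methylimidazolium a very strong electrophile with an excellent neutral leaving group. It reasoned that the carboxylate would be a strong base in the gas phase, and it thought that both features should hold the barrier down. The forecaster assumed that a secondary alcohol beside an electron-poor ring would be somewhat deactivated. The forecaster inferred one figure for the barrier from these opposing effects.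

And the proton, where should it stand? A free alkoxide would be much more basic than a carboxylate. The forecaster reasoned that an oxygen partly bonded to the cationic acyl carbon would be considerably more acidic. It concluded that H2 should stand beyond the midpoint towards the carboxylate, closer to O8 than to O2. It expected a clear asymmetry in favour of the carboxylate.

Now for the calculation. Geometries and energies were taken from a neural network potential, OrbMol v2. The potential mimics ωB97M-V with def2-TZVPD. A small network taught on similar steps at the potential's target DFT level corrected the electronic energies. Numbers mean gas-phase electronic energy, measured from the minimum on the reactant side; at the start of the path the molecules lie together as a single complex.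

What is the barrier? The calculation returns a 5.4 kcal/mol barrier. The blind forecast of 11.0 kcal/mol for the barrier came out 5.6 kcal/mol too high. Over the whole step, the balance is a -33.8 kcal/mol reaction energy, between the two end minima, the products lying together as one complex. Just one starting arrangement and conformer of the partners was followed.

What about the acetyl carbon? For its bond to the ring, you have a C5-N7 separation of 1.47 Å at the path's start beside a C5-N7 separation of 1.51 Å at the saddle point. For its bond to the alcohol oxygen, the optimised structures have O2-C5 measuring 2.03 Å in the transition structure and an O2-C5 distance of 1.35 Å at the product end.

GFN2-xTB gave the Wiberg bond orders. The saddle point pairs O2-C5 with a bond order of 0.26 in the transition structure with C5-N7 with a bond order of 0.84. Around the proton, it shows O2-H2 with a bond order of 0.42 next to H2-O8 with a bond order of 0.40.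

Which lengths answer the question about H2? On the alcohol side, you read an O2-H2 distance of 1.01 Å at the path's start and then an O2-H2 distance of 1.18 Å at the saddle. The forecast of 1.32 Å for O2-H2 was 0.14 Å too long. On the carboxylate side, the computed structures have an H2-O8 separation of 1.02 Å in the path's last minimum and an H2-O8 distance of 1.23 Å in the transition state. The forecast of 1.12 Å for H2-O8 ended up 0.11 Å too short. Zero-point energy is left out of the electronic energies, and a hydrogen moves in this step. The drawing leaves out a hydrogen bond from the former H2 to N7, present at the end. At the end of this path the imidazole has left the carbon; a shallow tetrahedral adduct on the way is not ruled out at the reference level.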